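I start at the reactant end of the path, with every bond still as drawn. The reaction is `C/[C:5]([CH3:7])=[CH:8]/[CH-:2][N+:1]#[C:10]c1c(F)c(F)c(F)c(F)c1F>>C[C:5](=[CH2:7])/[CH:8]=[CH:2]\[N:1]=[CH:10]\c1c(F)c(F)c(F)c(F)c1F`. The step drawn here, read from left to right, is a [1,6] shift of hydrogen from a methyl group, cis to the dipole on the far carbon of the vinyl group, to the nitrile carbon of a C-vinyl nitrile ylide, giving a 2-azatriene.

I read the left side atom by atom. C10 carries the pentafluorophenyl ring. It is joined to N1 by a triple bond as drawn. N1 has the formal plus charge. C2 has the formal minus charge. C2 is bonded to N1 on one side and to C8 on the other. C8 is double-bonded to C5. C5 carries two methyl groups, and C7 is one of them. H7 is one of the three hydrogens on C7.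

Now the right side. The former H7 sits on C10. C7 is a methylene end, double-bonded to C5. C8 is double-bonded to C2. N1 is double-bonded to C10 and singly bonded to C2. The formal charges are gone. The second methyl group on C5 stands on both sides, and the ring keeps its five fluorines.

I can now name what must change. H7-C7 breaks. H7-C10 forms. C7-C5 rises to a double bond. C8-C2 rises to a double bond. C5-C8 drops to a single bond. The chain from C7 to C10 runs through C5, C8, C2 and N1, six atoms with both ends counted.

I fix my terms now. Unless something else is named, an energy here is an electronic energy at B3LYP-D3(BJ)/def2-SVP in the gas phase and a barrier is counted from the minimum at the reactant end of the path. By bond order is meant the Wiberg bond order in the IAO basis, by charge the IAO charge.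

I take H7 with C7 and C10 and look along the path. The point at 26% of the stretch of the path in which the bonds change has an electronic energy at B3LYP-D3(BJ)/def2-SVP in the gas phase of 6.2 kcal/mol above the minimum at the reactant end of the path, with 1.88 Å for H7-C10 (bond order 0.09), 1.12 Å for H7-C7 (0.85).

Where does the transition state lie? The transition state comes at 61% of the stretch of the path in which the bonds change.

How high is the barrier for moving H7 from C7 to C10? The calculation gives a 10.8 kcal/mol barrier at B3LYP-D3(BJ)/def2-SVP in the gas phase, in electronic energy, above the minimum at the reactant end of the path. Right beside it stands a 14.0 kcal/mol barrier at ωB97M-V/def2-TZVP//B3LYP-D3(BJ)/def2-SVP in the gas phase, in electronic energy, above the minimum at the reactant end of the path.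

How far have H7-C7 and H7-C10 changed at the transition state? At the transition state the two forming and breaking bonds stand, on average, at 43% of their change in bond order; under 40% counts as early and over 60% as late, so it is central; the per cent of the stretch measures something else, the place on the way. Along the path the bonds change in one stage.

I return to H7 with C10 and C7. The point at 95% of the stretch of the path in which the bonds change has an electronic energy at B3LYP-D3(BJ)/def2-SVP in the gas phase of 3.3 kcal/mol below the minimum at the reactant end of the path, with 1.10 Å for H7-C10 (bond order 0.86), 1.94 Å for H7-C7 (0.05). The path goes on beyond the point at 95% of that stretch: the energy there is still 13.3 kcal/mol above the minimum at the product end of the path. The step as a whole has a reaction energy of -16.6 kcal/mol at B3LYP-D3(BJ)/def2-SVP in the gas phase, in electronic energy, between the minima at the two ends of the path.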